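`COCC[N+:2]([B-:6](F)(F)[CH2:8][CH:1]=[CH2:9])=[CH2:7]`

One position changes in this series, and a sceptic starts there: the methylene carbon joined to N2. The group on that carbon is methoxymethyl, propyl, ethoxycarbonyl, 2-furyl or 4-cyanophenyl. What has to be known first is what the reaction does to the atoms that stay the same, and the drawing can answer that. The methoxymethyl member is drawn as `COCC[N+:2]([B-:6](F)(F)[CH2:8][CH:1]=[CH2:9])=[CH2:7]>>COCC[N:2]([B:6](F)F)[CH2:7][CH2:9][CH:1]=[CH2:8]`. The other four reactants are `C=CC[B-](F)(F)[N+](=C)CCCC`, `C=CC[B-](F)(F)[N+](=C)CC(=O)OCC`, `C=CC[B-](F)(F)[N+](=C)Cc1ccco1` and `C=CC[B-](F)(F)[N+](=C)Cc1ccc(C#N)cc1`.

What do all five share? In each of them C9-C7 forms and C8-B6 breaks. The drawing also has N2-C7 and C9-C1 dropping to a single bond, while C1-C8 rises to a double bond. The reactant carries a formal minus on B6 and a formal plus on N2, and the product carries neither. The reacting atoms C7, N2, B6, C8, C1 and C9 form a ring of six atoms in every member.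

Where does the varied group sit relative to that ring? It stands one carbon beyond N2, and neither the group nor the methylene that carries it belongs to the ring. The drawn structures then sort the groups by the way they are attached. Methoxymethyl and propyl are joined through a saturated carbon, and the first of these holds an oxygen atom in its chain. Ethoxycarbonyl is joined through a carbonyl carbon. The 2-furyl and 4-cyanophenyl groups are joined through a ring carbon, the first ring being five-membered with an oxygen atom, the second a six-membered carbon ring with a cyano group opposite the point of attachment.

Three things are open. How high is each barrier, how wide is the span of barriers, and which other quantity changes along with them?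

An energy means nothing until its terms are fixed. What follows is electronic energy at ωB97M-V/def2-TZVP on geometries from B3LYP-D3(BJ)/def2-SVP in the gas phase, with each barrier counted from the reactant at its lowest located minimum, wherever nothing else is named.

How high does each member have to climb? The five saddle points lie, in rising order of the barrier in electronic energy above the reactant at its lowest located minimum at ωB97M-V/def2-TZVP//B3LYP-D3(BJ)/def2-SVP in the gas phase: the 4-cyanophenyl member, 7.4 kcal/mol, and the ethoxycarbonyl member, 7.4 kcal/mol, about the same; the 2-furyl member, 8.6 kcal/mol, and the propyl member, 8.9 kcal/mol, and the methoxymethyl member, 9.5 kcal/mol, about the same.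

How wide is the whole span? The calculation finds a range of 2.1 kcal/mol between the lowest and the highest value of the barrier in electronic energy above the reactant at its lowest located minimum at ωB97M-V/def2-TZVP//B3LYP-D3(BJ)/def2-SVP in the gas phase in the series. A second span belongs beside it: a range of 1.4 kcal/mol between the lowest and the highest value of the barrier in electronic energy above the reactant at its lowest located minimum at B3LYP-D3(BJ)/def2-SVP in the gas phase in the series.

Does the saddle point itself change with the group? Two terms need fixing for that question. The charges are IAO charges and the bond orders are of Wiberg's kind, in the IAO basis, at B3LYP-D3(BJ)/def2-SVP.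

How far along the path does the saddle point stand? The transition state is early in all five members.

A sceptic still wants the distances, member by member. The optimised structures of the three open-chain members have 2.10 Å for C9-C7 and 1.81 Å for C8-B6 at the transition state of the methoxymethyl member, 2.08 Å for C9-C7 and 1.82 Å for C8-B6 at the transition state of the propyl member and 2.12 Å for C9-C7 and 1.79 Å for C8-B6 at the transition state of the ethoxycarbonyl member. The two ring-bearing members have 2.11 Å for C9-C7 and 1.79 Å for C8-B6 at the transition state of the 2-furyl member and 2.10 Å for C9-C7 and 1.80 Å for C8-B6 at the transition state of the 4-cyanophenyl member.

What about the carbon that takes up the new bond, the one next to N2 in the ring? The same three members have C7 with a charge of -0.09 e at the transition state of the methoxymethyl member, C7 with a charge of -0.09 e at the transition state of the propyl member and C7 with a charge of -0.08 e at the transition state of the ethoxycarbonyl member. Beside them stand C7 with a charge of -0.09 e at the transition state of the 2-furyl member and C7 with a charge of -0.09 e at the transition state of the 4-cyanophenyl member.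

One quantity remains to be asked for, the reaction energy. Computed for the five, it runs in rising order of the reaction energy in electronic energy between the reactant and the product, each at its lowest located minimum at ωB97M-V/def2-TZVP//B3LYP-D3(BJ)/def2-SVP in the gas phase: the ethoxycarbonyl member, -26.8 kcal/mol, and the 4-cyanophenyl member, -26.7 kcal/mol, about the same; the 2-furyl member, -25.0 kcal/mol; the propyl member, -23.0 kcal/mol, and the methoxymethyl member, -22.8 kcal/mol, about the same.

Does the reaction energy go along with the barrier here?

Among the five members, in every pair that differs in both, the lower barrier in electronic energy above the reactant at its lowest located minimum at ωB97M-V/def2-TZVP//B3LYP-D3(BJ)/def2-SVP in the gas phase goes with the lower reaction energy between the reactant and the product, each at its lowest located minimum.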